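`C[N:3]=[N+:8]=[N-:9].CCC[C:5]#[C:4]C`

Let us begin with what stands on the board. N3, one end of the azide, carries a methyl group, and N9, the other end, carries no group at all. N8 stands between them, bonded to both. On the alkyne, C4 carries a methyl group and C5 carries a propyl chain. Written out, the reaction is `C[N:3]=[N+:8]=[N-:9].CCC[C:5]#[C:4]C>>CCC[c:5]1[n:9][n:8][n:3](C)[c:4]1C`. As drawn, from left to right, this step is a 1,3-dipolar cycloaddition of an azide to an alkyne.

Reading the labels across the arrow, we see that N3-C4 and N9-C5 are the two new bonds. They close a five-membered ring of N3, N8, N9, C5 and C4 in the product, and the methyl group on N3 and the methyl group on C4 end up on neighbouring ring atoms.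

We have one set of geometries: the saddle point and the minima on both sides are optimised at B3LYP-D3(BJ)/def2-SVP. Single points at M06-2X/6-31G(d) and then at ωB97X-D/def2-TZVP are taken on those geometries. How high is the barrier at each level? And how far does each number stand from the one at the level of the geometries?

The setting, unless another is named: electronic energy, B3LYP-D3(BJ)/def2-SVP, the gas phase, with a barrier measured from the separated molecules. We start where the geometries were optimised, and there the calculation finds a barrier that comes to 15.7 kcal/mol in electronic energy above the separated molecules at B3LYP-D3(BJ)/def2-SVP in the gas phase. The first single point brings a barrier that comes to 19.9 kcal/mol in electronic energy above the separated molecules at M06-2X/6-31G(d)//B3LYP-D3(BJ)/def2-SVP in the gas phase. The second single point brings a barrier that comes to 23.8 kcal/mol in electronic energy above the separated molecules at ωB97X-D/def2-TZVP//B3LYP-D3(BJ)/def2-SVP in the gas phase.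

Now we put the two ends of the step side by side, the two starting molecules and `CCCc1nnn(C)c1C`. The optimising level assigns the step a -73.9 kcal/mol reaction energy in electronic energy between the separate, relaxed molecules of the two sides at B3LYP-D3(BJ)/def2-SVP in the gas phase. The first single point assigns it a -79.2 kcal/mol reaction energy in electronic energy between the separate, relaxed molecules of the two sides at M06-2X/6-31G(d)//B3LYP-D3(BJ)/def2-SVP in the gas phase. The second assigns it a -73.4 kcal/mol reaction energy in electronic energy between the separate, relaxed molecules of the two sides at ωB97X-D/def2-TZVP//B3LYP-D3(BJ)/def2-SVP in the gas phase.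

Back to the saddle point, and to our second question, taking the levels in the same order. With B3LYP-D3(BJ)/def2-SVP as the reference, M06-2X/6-31G(d)//B3LYP-D3(BJ)/def2-SVP gives a barrier, counted from the separated molecules, that is 4.2 kcal/mol higher, in electronic energy in the gas phase. For the last level on our board, with B3LYP-D3(BJ)/def2-SVP as the reference, ωB97X-D/def2-TZVP//B3LYP-D3(BJ)/def2-SVP gives a barrier, counted from the separated molecules, that is 8.1 kcal/mol higher, in electronic energy in the gas phase.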